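As drawn, the alkenes `CC(=O)N[C:8](C)=[CH2:5]` and `CO[C:8](C)=[CH2:5]` differ in one group on C8: an acetamido group, bound through nitrogen, in the acetamido member and a methoxy group, bound through oxygen, in the methoxy member. Both alkenes also bear a methyl group on C8, and their other alkene carbon, C5, is a methylene end. The partner in both cases is the ring `O=c1o[cH:6][cH:7][cH:9][cH:1]1`, where C1 stands next to the carbonyl carbon and C6 next to the ring oxygen. The acetamido member is drawn in full as `O=c1o[cH:6][cH:7][cH:9][cH:1]1.CC(=O)N[C:8](C)=[CH2:5]>>CC(=O)N[C@@:8]1(C)[C@@H:1]2C(=O)O[C@@H:6]([CH:7]=[CH:9]2)[CH2:5]1`. Two bonds form in it, C1-C8 and C6-C5, and the methoxy member forms the same two. The varied group sits directly on C8, an atom that gains a bond.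

The forecaster reasoned that a stronger donor on C8 would lower the barrier by raising the filled frontier orbital of the alkene. The forecaster thought that the acetyl group would draw on the nitrogen lone pair and weaken its donation. The forecaster judged, probably mistakenly, that the nitrogen would still donate somewhat more into the double bond than the methoxy oxygen would; methoxy is usually a stronger π donor than acetamido. The forecaster concluded that the acetamido member would have the lower barrier, and it guessed a figure for the gap.

Barriers are counted from the complex of the two partners; unless something else is named they are given in electronic energy, in the gas phase, at ωB97M-V/def2-TZVP//B3LYP-D3(BJ)/def2-SVP. On the order of the two members, the blind forecast that the acetamido member would have the lower barrier does not hold: the barrier in electronic energy above the complex of the two partners at ωB97M-V/def2-TZVP//B3LYP-D3(BJ)/def2-SVP in the gas phase for the acetamido member, 30.6 kcal/mol, is higher than that for the methoxy member, 24.5 kcal/mol. The blind forecast of 2.0 kcal/mol for the gap by which the acetamido member would lie below the other, both barriers taken in electronic energy above the complex of the two partners at ωB97M-V/def2-TZVP//B3LYP-D3(BJ)/def2-SVP in the gas phase, came out 8.1 kcal/mol too large. In the calculation, the barrier in electronic energy above the complex of the two partners at ωB97M-V/def2-TZVP//B3LYP-D3(BJ)/def2-SVP in the gas phase of the acetamido member lies 6.1 kcal/mol above that of the methoxy member.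

At the two transition states, the bond to ask about at the outset is C1-C8, which ends on the carbon bearing the varied group. By bond order is meant the Wiberg bond order in the IAO basis, at B3LYP-D3(BJ)/def2-SVP. The two members are about the same in the C1-C8 distance, the share of its change in bond order that C1-C8 has made and the share of its change in bond order that C6-C5 has made, all at the transition state.

The other forming bond, C6-C5, joins the methylene end to the ring carbon beside the oxygen. Here, C6-C5 at the transition state of the acetamido member, 1.86 Å, is shorter than that bond at the transition state of the methoxy member, 1.90 Å. Within the acetamido member, at the transition state of the acetamido member, C1-C8 is less advanced than C6-C5. Within the methoxy member, at the transition state of the methoxy member, C1-C8 is less advanced than C6-C5. As for the position of the saddle point along the path, the transition state is early in both members.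

The step ends at the bicyclic lactones `CC(=O)N[C@]1(C)C[C@@H]2C=C[C@H]1C(=O)O2` and `CO[C@@]1(C)C[C@H]2C=C[C@@H]1C(=O)O2`, and the reaction energy in electronic energy between the minima at the two ends of the path at ωB97M-V/def2-TZVP//B3LYP-D3(BJ)/def2-SVP in the gas phase for the methoxy member, -22.5 kcal/mol, is lower than that for the acetamido member, -16.0 kcal/mol.

For comparison, the acetamido member shows a 26.2 kcal/mol barrier in electronic energy above the complex of the two partners at B3LYP-D3(BJ)/def2-SVP in the gas phase for the acetamido member. The methoxy member shows a 21.0 kcal/mol barrier in electronic energy above the complex of the two partners at B3LYP-D3(BJ)/def2-SVP in the gas phase for the methoxy member.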